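`CCC[C@@:5]1(C)[CH2:2][C:1](=O)[O:6]1`

The bonds that have to be broken and made are C2-C1, C5-O6, C2-C5 and O6-C1, all four of them present on the left-hand side of `CCC[C@@:5]1(C)[CH2:2][C:1](=O)[O:6]1>>CCC[C:5](C)=[CH2:2].O=[C:1]=[O:6]`. As drawn, from left to right, this step is a loss of carbon dioxide from a beta-lactone ([2+2] cycloreversion to an alkene).

On the left stands a single molecule with a four-membered ring of C1, C2, C5 and O6. C1 is the carbonyl carbon of the lactone: it carries an exocyclic oxygen by a double bond, and its two ring neighbours are the methylene carbon C2 and the ring oxygen O6. C2 bears two hydrogens and links C1 to C5. C5 is a quaternary carbon: beyond C2 and O6 it bears a methyl group and a straight propyl chain, and it is the one stereocentre of the molecule, drawn with a defined configuration. O6 links C5 to C1 and closes the ring.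

C2-C1 breaks and C5-O6 breaks. These two bonds share no atom, so the ring is cut at two places and the one molecule gives two. The remaining two ring bonds keep their atoms joined, and each of them rises to a double bond: C2-C5 in the alkene and O6-C1 in the carbon dioxide. The methyl group, the propyl chain and the hydrogens on C2 stay on the carbons that held them. In the alkene, C2 is a methylene end and C5 bears the methyl group and the propyl chain, with no stereocentre left in the molecule. C1 now bears two double bonds, one to O6 and one to its carbonyl oxygen.

On geometries from B3LYP-D3(BJ)/def2-SVP throughout: electronic energies in the gas phase, with barriers from the reactant at its lowest located minimum. The barrier of this step: 33.5 kcal/mol at B3LYP-D3(BJ)/def2-SVP; 29.9 kcal/mol at B3LYP-D3(BJ)/def2-TZVP; the move, -3.6 kcal/mol. The 166 steps of its class computed alike show -3.1 kcal/mol in the median for that change, eight of ten between -3.9 kcal/mol and -2.3 kcal/mol: this step lies inside that span. In eight of ten or more of these steps the class's median, added to the barrier at B3LYP-D3(BJ)/def2-SVP, gave the barrier at B3LYP-D3(BJ)/def2-TZVP to within 0.8 kcal/mol: on a next step of the class computed alike allow for that much. Held against this step: the sum, 30.4 kcal/mol, lies 0.5 kcal/mol from the barrier at B3LYP-D3(BJ)/def2-TZVP, 29.9 kcal/mol: inside the allowance. This step's barrier is better taken from ωB97M-V/def2-TZVP, which on the same geometries gives 38.0 kcal/mol.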